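The forecaster could see the two drawn molecules, the list of bonds that change and the level at which the answer was wanted. It could see no energy, no length and no bond order. The drawn reaction is `[CH:1]#[N+:9][O-:7].CC[C:3](C(=O)OC)=[CH2:8]>>CC[C@:3]1(C(=O)OC)[CH:1]=[N:9][O:7][CH2:8]1`, and partner A is `[CH:1]#[N+:9][O-:7]`, which bears C1, O7 and N9, and partner B is `[CH2:8]=[C:3](CC)C(=O)OC`, which bears C3 and C8.

What do the structures alone say? C1 is the carbon end of partner A and O7 its oxygen end, with N9 between them. C3 is the alkene carbon of partner B that carries the ethyl group and the ester group, and C8 is the methylene end. C1-C3 forms and O7-C8 forms, so a ring of five atoms closes, and C3 ends up bonded to four carbon atoms.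

How high should the barrier be? The forecaster reasoned that C1 has to land on the alkene carbon that already bears two groups. It expected the ethyl group to stand in the way of the incoming carbon. It also expected the alkene to give up its conjugation with the ester group as C3 pyramidalizes. The barrier should then lie somewhat above the usual one for additions of this kind.

How long should the two forming bonds be at the saddle point? The forecaster thought that the electronic bias would bring the carbon-carbon bond on sooner, but that the groups on C3 would push C1 back. The two lengths were expected to come out close to one another, with C1-C3 expected to be slightly the longer.

Where on the path should the saddle point lie? The forecaster judged that the two partial bonds would still be long and that the ring would not yet have its final pucker. It concluded that the transition state would be central.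

Now the calculation, beginning with the course of the reaction: the path runs in one stage, and the reacting atoms form a ring of five atoms at the saddle point, which has a single imaginary frequency of 430i cm-1.

The carbon-carbon contact comes next. The optimised structure has C1-C3 at 2.21 Å at the transition state. The forecast of 2.28 Å for C1-C3 was 0.07 Å too long, which counts as a hit.

For the oxygen end, the same structure shows O7-C8 at 2.25 Å. On this second length, the forecast of 2.18 Å for O7-C8 was 0.07 Å too short, which counts as a hit.

The question of height needs a convention: the level is ωB97M-V/def2-TZVP//B3LYP-D3(BJ)/def2-SVP in the gas phase and the energies are given in enthalpy, unless something else is named; a barrier is counted from the complex of the two partners. The climb comes out as a 17.4 kcal/mol barrier in enthalpy above the complex of the two partners at ωB97M-V/def2-TZVP//B3LYP-D3(BJ)/def2-SVP in the gas phase. The blind forecast of 17.5 kcal/mol for the barrier in enthalpy above the complex of the two partners at ωB97M-V/def2-TZVP//B3LYP-D3(BJ)/def2-SVP in the gas phase was 0.1 kcal/mol too high, which counts as a hit. Beyond the saddle point the calculation gives a reaction energy of -38.0 kcal/mol in enthalpy between the minima at the two ends of the path at ωB97M-V/def2-TZVP//B3LYP-D3(BJ)/def2-SVP in the gas phase.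

How far have the bonds come at the saddle point? A word on the measures: the charges are IAO charges and the bond orders are of Wiberg's kind, in the IAO basis, at B3LYP-D3(BJ)/def2-SVP. In these terms C1-C3 has made 30% of its change in bond order at the transition state, and O7-C8 has made 29% of its change in bond order. As to the place of the saddle point on the path, the blind forecast that the transition state would be central does not hold: this is an early transition state.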